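The forecaster saw the two drawn reactants, the drawn product, the list of bonds that change, and the level and medium asked for; it saw no energy, no distance and no bond order. In the naming used below, partner A is `COC[N:4]=[N+:1]=[N-:5]`, which bears N1, N4 and N5, and partner B is `[CH:2]#[C:3]B(OC)OC`, which bears C2 and C3. The labelled reaction is `COC[N:4]=[N+:1]=[N-:5].COB(OC)[C:3]#[CH:2]>>COC[n:4]1[n:1][n:5][c:3](B(OC)OC)[cH:2]1`. As drawn, N4 carries the methoxymethyl group and N5 is the open end of the chain of three nitrogen atoms. C2 is the alkyne carbon that bears hydrogen, and C3 bears the boron with its two methoxy groups. N4-C2 forms and N5-C3 forms, so a five-membered ring of three nitrogen and two carbon atoms closes in the product.

The forecaster reasoned that the boron group, through its empty orbital, would pull the empty orbital of the alkyne down somewhat. It mistakenly thought that the oxygen of the methoxymethyl group would push the filled orbital of the three-nitrogen partner up slightly; across the saturated carbon, that oxygen mainly withdraws electrons inductively. The forecaster judged neither partner to be strongly activated, so it expected the barrier of an ordinary uncatalysed addition of this kind, somewhat reduced by the boron group. The forecaster assumed a strong release of energy, because two pi bonds would be traded for two sigma bonds within a new ring. The transition state should therefore come before much bond formation, and early was the guess. The two new bonds were expected to be unequal. The forecaster argued that N4-C2 should be the shorter one because C2 is unencumbered and, mistakenly, because N4 should be the better electrophilic end; in an azide that end is the terminal nitrogen, N5. It thought that N5-C3, next to the boron group, would be the longer one.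

Geometry comes before energy. At the optimised saddle point the reacting atoms form a ring of five atoms, and this ring shows an N4-C2 distance of 2.05 Å at the transition state. On this contact, the forecast of 2.15 Å for N4-C2 was 0.10 Å too long, which counts as a hit. The other contact of the ring appears with an N5-C3 distance of 2.32 Å. The forecast of 2.30 Å for N5-C3 was 0.02 Å too short, which counts as a hit.

The height of the saddle point needs a convention: barriers are counted from the complex of the two partners; unless something else is named they are given in electronic energy with zero-point energy, in the gas phase, at ωB97M-V/def2-TZVP//B3LYP-D3(BJ)/def2-SVP. With it the calculation finds a barrier in electronic energy with zero-point energy above the complex of the two partners at ωB97M-V/def2-TZVP//B3LYP-D3(BJ)/def2-SVP in the gas phase that comes to 21.3 kcal/mol. For this quantity, the blind forecast of 22.0 kcal/mol for the barrier in electronic energy with zero-point energy above the complex of the two partners at ωB97M-V/def2-TZVP//B3LYP-D3(BJ)/def2-SVP in the gas phase was 0.7 kcal/mol too high, which counts as a hit.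

There remains the place of the saddle point along the way from reactants to product, which is read from bond orders; by bond order is meant the Wiberg bond order in the IAO basis, by charge the IAO charge, at B3LYP-D3(BJ)/def2-SVP. By this measure, N4-C2 has covered 27% of the way to its product bond order at the transition state, and N5-C3 has covered 20% of the way to its product bond order. Over the pair, the two forming bonds have made 24% of their change in bond order on average. As to the position, the blind forecast that the transition state would be early holds: this is an early transition state.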